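`C/[C:2](=[N:5]\O)[C:7](=[O:3])[N:9](C)C`

Two bonds carry this step. N9-N5 forms and N9-C7 breaks. Which other reactions change the same bonds, and what do their barriers say about this one? I hold that question until I have read the case itself.

The reactant is `C/[C:2](=[N:5]\O)[C:7](=[O:3])[N:9](C)C`. C2 bears a methyl group and is double-bonded to N5, which carries a hydroxyl group. C2 is also joined to C7, the amide carbon, with O3 on it and the dimethylamino nitrogen N9 attached. The product is `C[C:2]([N:5](O)[N:9](C)C)=[C:7]=[O:3]`. Here N9 has left C7 and now sits on N5. So the dimethylamino group migrates from carbon to nitrogen. What else changes in the drawings? C2-N5 drops to a single bond. C7-C2 rises to a double bond. C7 is left with two double bonds, a ketene. The atoms N9, C7, C2 and N5 close a ring of four at the transition state, and O3 stays outside it.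

Now I want a height for this migration. My convention comes before the number: the level is ωB97M-V/def2-TZVP//B3LYP-D3(BJ)/def2-SVP in the gas phase and the energies are given in electronic energy, unless something else is named; a barrier is counted from the minimum at the reactant end of the path. For this step the calculation finds a barrier of 69.9 kcal/mol in electronic energy above the minimum at the reactant end of the path at ωB97M-V/def2-TZVP//B3LYP-D3(BJ)/def2-SVP in the gas phase. Where does the path end? The product side comes out with a reaction energy of 52.6 kcal/mol in electronic energy between the minima at the two ends of the path at ωB97M-V/def2-TZVP//B3LYP-D3(BJ)/def2-SVP in the gas phase.

Back to my opening question. What do the members share?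

What makes these reactions one class: N9-N5 forms, N9-C7 breaks, and C7-C2 and C7-O3 and C2-N5 change their bond order; one reactant molecule; the RGD1 data set, computed anew at B3LYP-D3(BJ)/def2-SVP. Nothing else is shared by rule. The numbers of the class are counted over 43 of the reactions of this class from the RGD1 data set that we have computed anew, each with a path of our own that joins its two ends.

That gives me an anchor. Over that set I read a median barrier of the class of 86.4 kcal/mol in electronic energy above the minimum at the reactant end of the path. The upper end is marked by a 90th-percentile barrier of the class of 97.6 kcal/mol. The energy balance of the set has a median reaction energy of the class of 54.1 kcal/mol in electronic energy.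

How well does such a card do for my case when my case is kept out of it? Put to that test, the class card's estimate of 86.5 kcal/mol for the barrier in electronic energy above the minimum at the reactant end of the path at ωB97M-V/def2-TZVP//B3LYP-D3(BJ)/def2-SVP in the gas phase, made without this reaction, came out 16.6 kcal/mol too high. How good is the card in its own set? It carries a mean absolute error of 9.7 kcal/mol for the card's own estimate of the barrier in electronic energy (the median of the other members), each member left out in turn. As a count, for 28% of the members the left-out estimate lies within two kcal/mol of the calculated barrier.

The lengths remain. How far apart are the atoms of the two changing bonds at the saddle point? I take the forming bond, then the breaking one. For the new bond, the class card's estimate of 1.81 Å for N9-N5 at the transition state, made without this reaction, came out 0.01 Å too short. For the old bond, the class card's estimate of 1.57 Å for N9-C7 at the transition state, made without this reaction, came out 0.01 Å too long. The optimised saddle point itself has 1.82 Å for N9-N5 and 1.56 Å for N9-C7 at the transition state. The upper range of the set shows a 90th-percentile N9-N5 length of 1.94 Å at the transition states of the class and a 90th-percentile N9-C7 length of 1.95 Å.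

Which bond has come further? I need a yardstick for that: bond orders are Wiberg bond orders in the IAO basis, at B3LYP-D3(BJ)/def2-SVP. By that yardstick, at the transition state, N9-N5 is further along than N9-C7. As for its place on the path, the transition state is central.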